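`O=[C:3]1[CH2:5]/[C:4](=C/OC(F)(F)F)[O:6]1>>O=[C:3]=[O:6].FC(F)(F)OC=[C:4]=[CH2:5]`

`O=[C:3]1[CH2:5]/[C:4](=C/c2ncco2)[O:6]1>>O=[C:3]=[O:6].C(c1ncco1)=[C:4]=[CH2:5]`

Read from left to right, both reactions drawn here are of one class: each is a loss of carbon dioxide from a 4-alkylidene beta-lactone to an allene.

One group is all that changes between the two drawings: the trifluoromethoxy member carries a trifluoromethoxy group, bound through its oxygen, where the oxazol-2-yl member carries an oxazol-2-yl ring, bound through the ring carbon between its nitrogen and its oxygen. The rest of each molecule is the same four-membered lactone. Its ring runs from the carbonyl carbon C3 to the methylene carbon C5, on to C4, and through the ring oxygen O6 back to C3. C4 also holds an exocyclic double bond to a carbon with one hydrogen, and that carbon bears the changed group. The group stands next to C4, one atom outside the ring, on a carbon that neither makes nor breaks a bond as drawn. In both reactions C5-C3 breaks and O6-C4 breaks, which opens the ring in two places, and no bond forms between atoms that were apart. C3-O6 rises to a double bond, and with the carbonyl oxygen already on C3, this fragment leaves as carbon dioxide. C5-C4 rises to a double bond, and C4 keeps its exocyclic double bond, giving an allene with C5 as its methylene end and the changed group on its other end.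

Gaps of 1.0 kcal/mol or less are left uncalled; every barrier below is an electronic energy at B3LYP-D3(BJ)/def2-SVP; the zero of both barriers is the reactant at its lowest located minimum; the geometries come from the gas phase for both media. In the gas phase the barrier is 54.5 kcal/mol for the trifluoromethoxy member and 51.7 kcal/mol for the oxazol-2-yl member; between the two lies a gap of 2.8 kcal/mol, the oxazol-2-yl member being the lower. In a conductor-like polarizable continuum model of toluene the calculation gives 54.6 kcal/mol for the trifluoromethoxy member and 51.2 kcal/mol for the oxazol-2-yl member; between the two lies a gap of 3.4 kcal/mol, the oxazol-2-yl member being the lower. Set against the gas phase, the conductor-like model of toluene moves the trifluoromethoxy member's barrier by +0.1 kcal/mol and the oxazol-2-yl member's by -0.5 kcal/mol; the oxazol-2-yl member's barrier less the trifluoromethoxy member's makes a gap of -2.8 kcal/mol before the change and of -3.4 kcal/mol after, a move of 0.6 kcal/mol. For the 48 pairs counted in this class, which 48 reactions make up, the same change of medium moves a barrier by 1.3 kcal/mol in the median and a pair's gap by 0.7 kcal/mol, sizes without sign; eight of ten gaps move by 1.3 kcal/mol or less; the order that is called in the gas phase, in 35 pairs, stands in the conductor-like model of toluene in 32, is turned round in none and is too close to call in 3; this pair is one of those counted. As for a further pair of this class, the gap in the gas phase stands for the gap in the conductor-like model of toluene, give or take 1.3 kcal/mol in eight cases of ten; the barriers themselves move somewhat further: 1.3 kcal/mol in the median against 0.7 kcal/mol, less than twice as far; the 1.3 kcal/mol comes from the spread of the gaps' moves and says nothing of the error of the continuum model. Here the gap moves by 0.6 kcal/mol, which is within the allowance of 1.3 kcal/mol; the pair's order holds: the oxazol-2-yl member has the lower barrier in the gas phase and in the conductor-like model of toluene.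

How often such an estimate holds was counted on some computed cases of the class; for further cases it may hold less often.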